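`[CH3:5][OH:6].C[C@H](c1ccccc1F)[CH:9]=[O:1]>>[CH2:5]=[O:6].C[C@H](c1ccccc1F)[CH2:9][OH:1]`

`[CH3:5][OH:6].C[C@@H](c1ccccc1Cl)[CH:9]=[O:1]>>[CH2:5]=[O:6].C[C@@H](c1ccccc1Cl)[CH2:9][OH:1]`

Each of the two reactions drawn here, read from left to right, is an uncatalysed transfer of two hydrogens from an alcohol to a carbonyl group.

Same in both members: methanol gives up the two hydrogens, and its partner is a propanal with a benzene ring on the carbon next to the carbonyl group. The labels are shared too. In methanol, C5 is the carbon and O6 the oxygen, with H6 on O6 and H5 on C5. In the aldehyde, C9 is the carbonyl carbon and O1 its oxygen. Two bonds break: H5-C5 and O6-H6. Two bonds form: H5-C9 and H6-O1. C5-O6 rises to a double bond, and C9-O1 drops to a single bond. C9 is attached to a stereocentre that also bears a methyl group, a hydrogen and the ring; that centre keeps all its bonds. The products are formaldehyde and a primary alcohol, with the former H5 on C9 and the former H6 on O1.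

The changed group is the ring halogen: fluorine in the 2-fluorophenyl member, chlorine in the 2-chlorophenyl member. It stands on the ring carbon neighbouring the one joined to the stereocentre. That places it further off, neither on a reacting atom nor next to one. The drawings also give the stereocentre opposite configurations in the two members.

Which barrier is the lower is said only for gaps over 1.0 kcal/mol; either member's barrier starts from the separated molecules; all barriers here are electronic energies from one level, B3LYP-D3(BJ)/def2-SVP; the geometries come from the gas phase for both media. In the gas phase one finds a barrier of 21.6 kcal/mol for the 2-fluorophenyl member and of 20.4 kcal/mol for the 2-chlorophenyl member; between the two lies a gap of 1.2 kcal/mol, the 2-chlorophenyl member being the lower. In a conductor-like polarizable continuum model of acetonitrile the barrier is 23.7 kcal/mol for the 2-fluorophenyl member and 22.8 kcal/mol for the 2-chlorophenyl member; with 0.9 kcal/mol between the two, the barriers are too close to call. The change from the gas phase to the conductor-like model of acetonitrile moves the 2-fluorophenyl member's barrier by +2.1 kcal/mol and the 2-chlorophenyl member's by +2.4 kcal/mol; the gap between the two, counted as the 2-chlorophenyl member's barrier less the 2-fluorophenyl member's, changes from -1.2 kcal/mol to -0.9 kcal/mol, by 0.3 kcal/mol. Over 250 counted pairs, made of 226 reactions of this class, a gap moves by 0.4 kcal/mol in the median where a barrier moves by 2.4 kcal/mol (sizes alone), and by 0.9 kcal/mol or less in eight pairs of ten; the order that is called in the gas phase, in 136 pairs, stands in the conductor-like model of acetonitrile in 111, is turned round in none and is too close to call in 25; this pair is among those counted. Turning to a further pair of the class, the gap in the gas phase carries over to the conductor-like model of acetonitrile as it is, within 0.9 kcal/mol in eight cases of ten; a barrier by itself moves by 2.4 kcal/mol in the median, at least twice as far as a gap (0.4 kcal/mol); these numbers are on the change of medium alone, not on how true the continuum model is. For this pair the gap's move is 0.3 kcal/mol: within the 0.9 kcal/mol that covers eight cases of ten; and the order that is called in the gas phase cannot be called in the conductor-like model of acetonitrile.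

How often such an estimate holds was counted on some computed cases of the class; for further cases it may hold less often.

On the same geometries the more reliable ωB97M-V/def2-TZVP gives gas-phase barriers of 30.2 kcal/mol for the 2-fluorophenyl member and 29.8 kcal/mol for the 2-chlorophenyl member.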